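How high is the barrier when these two molecules meet, and what margin should I keep on the next reaction of this kind?

Good question, and the answer starts with the groups on the reacting atoms, which you can read off the drawn reaction: `FC(F)(F)[C:1]#[N+:5][O-:9].CO/[CH:3]=[CH:2]/C#N>>CO[C@@H:3]1[O:9][N:5]=[C:1](C(F)(F)F)[C@H:2]1C#N`.

As drawn, from left to right, this step is a 1,3-dipolar cycloaddition of a nitrile oxide to an alkene.

In `[O-:9][N+:5]#[C:1]C(F)(F)F` the trifluoromethyl group sits on C1. C1 is joined by a triple bond to N5, and N5 carries O9, which makes a chain of three atoms. The drawing puts a formal positive charge on N5 and a formal negative charge on O9.

In `CO/[CH:3]=[CH:2]/C#N` a double bond joins C2 and C3. C3 bears a methoxy group and one hydrogen, C2 bears a cyano group and one hydrogen, and the drawing places those two groups trans across the double bond.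

Now pair up the ends. The carbon end of the chain, C1, joins C2, the alkene carbon with the cyano group, and the new bond C1-C2 forms. The oxygen end, O9, joins C3, the alkene carbon with the methoxy group, and the new bond O9-C3 forms. C1-N5, a triple bond as drawn, drops to a double bond. C2-C3, a double bond as drawn, drops to a single bond. O9-N5 is drawn as a single bond on both sides of the arrow. At the saddle point C1, C2, C3, O9 and N5 form a ring of five atoms.

New in the product is a ring of five atoms as drawn. In it C3 bears O9 beside its methoxy group, C2 bears C1 beside its cyano group, and the formal charges are gone. C2 and C3 are stereocentres, with the configurations drawn.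

In this class two molecules meet at the saddle point; level, geometries and harmonic frequencies: B3LYP-D3(BJ)/def2-SVP; ideal gases, 298.15 K, 1 atm each; barriers count from the separated molecules.

From electronic to Gibbs free energy a barrier adds three changes: zero-point energy, thermal enthalpy, and entropy times minus the temperature.

7.7 kcal/mol in electronic energy, 20.8 kcal/mol in free energy: a correction of +13.1 kcal/mol.

Two molecules become one unit at the saddle point, so free motion turns into vibration: the entropy term alone comes to +13.2 kcal/mol.

In the 1,460 reactions counted for this class the median correction is +13.2 kcal/mol, four in five from +11.6 kcal/mol to +14.5 kcal/mol; here it lies inside that range.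

Adding 13.2 kcal/mol to the electronic barrier of each of these reactions gave the one in free energy to within 1.6 kcal/mol in at least four cases in five: the margin to keep.

Here: 20.9 kcal/mol by the sum, 20.8 kcal/mol by the calculation: 0.1 kcal/mol apart, inside the margin.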